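A: Read the structure as drawn, `C[O:5][C@@H:7](C)[C@:8](C)(N)[CH2:2]N`. C7 carries the methoxy oxygen O5, a methyl group and a hydrogen. Its neighbour C8 carries a methyl group, an amino group and the aminomethyl carbon C2.

B: And the product?

A: The product is `C[O:5][C@:8](C)(N)[C@@H:7](C)[CH2:2]N`. The two groups have swapped places. C7-O5 breaks and C8-O5 forms, so the methoxy group ends up on C8. C8-C2 breaks and C7-C2 forms, so the aminomethyl group ends up on C7. The reacting atoms make a ring of four atoms at the transition state.

B: What would one say from the drawing alone?

A: A forecaster reasoned that both groups would have to bridge the two carbons at once. It thought that no stable species would intervene, so the path should run in one stage. The forecaster argued that the lone pairs of O5 should make it the better bridging group, and that C8 could take up positive charge through its amino and methyl groups. C8-O5 was therefore expected to change before C7-C2, with the alkyl shift expected to be the costly part. The forecaster pictured both groups partly bonded to both carbons at the saddle point, so the transition state should be central. The barrier was expected to reflect two sigma bonds given up with only partial compensation.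

B: Then let us walk the path. What are the conventions?

A: For everything that comes, energies are given in electronic energy at B3LYP-D3(BJ)/def2-SVP in the gas phase, unless something else is named, and a barrier is counted from the minimum at the reactant end of the path. Also, the bond orders are of Wiberg's kind, in the IAO basis.

B: Where do the four atoms stand at the start of the stretch?

A: Look at the two old bonds and the two open contacts: 2% into the stretch of the path in which the bonds change, the electronic energy at B3LYP-D3(BJ)/def2-SVP in the gas phase stands at 23.8 kcal/mol above the minimum at the reactant end of the path; C7-C2 is 2.55 Å long (bond order 0.01), C8-O5 is 2.55 Å long (0.02), C8-C2 is 1.82 Å long (0.83), C7-O5 is 1.65 Å long (0.83).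

B: Which of the four bonds moves next?

A: Along the path C7-O5 and C8-C2 change together. In detail, C7-O5 is half changed at 26% of the stretch of the path in which the bonds change, and C8-C2 is half changed at 27% of that stretch.

B: And the two new bonds?

A: For the carbon contact, C7-C2 is half changed at 47% of that stretch. For the oxygen contact, C8-O5 is half changed at 72% of that stretch.

B: That speaks to the sequence of the new bonds.

A: On that sequence, the blind forecast that C8-O5 would change before C7-C2 along the path does not hold: along the path C8-O5 lags behind C7-C2.

B: Where is the top of the path?

A: The transition state lies at 39% of the stretch of the path in which the bonds change. At that place all four distances deserve a look: 39% into the stretch of the path in which the bonds change, the electronic energy at B3LYP-D3(BJ)/def2-SVP in the gas phase stands at 72.4 kcal/mol above the minimum at the reactant end of the path; C7-C2 is 2.22 Å long (bond order 0.31), C8-O5 is 2.43 Å long (0.06), C8-C2 is 2.26 Å long (0.26), C7-O5 is 2.20 Å long (0.20).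

B: How does the position of the saddle point count, judged by the bonds?

A: The blind forecast that the transition state would be central holds: judged by how far the bond changes have come, the transition state is central.

B: Is there any resting place on the way across?

A: As to the shape of the path, the forecast that the path would run in one stage holds: the path has a single stage.

B: What does the product end look like, in particular the contact of O5 with C8?

A: There, 100% into the stretch of the path in which the bonds change, the electronic energy at B3LYP-D3(BJ)/def2-SVP in the gas phase stands at 6.5 kcal/mol above the minimum at the reactant end of the path; C7-C2 is 1.56 Å long (bond order 0.96), C8-O5 is 1.70 Å long (0.74), C8-C2 is 2.57 Å long (0.01), C7-O5 is 2.50 Å long (0.01).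

B: Now the height of the climb.

A: The geometry's own level yields a barrier of 72.4 kcal/mol in electronic energy above the minimum at the reactant end of the path at B3LYP-D3(BJ)/def2-SVP in the gas phase. A single-point energy on the same structures comes to a barrier of 81.2 kcal/mol in electronic energy above the minimum at the reactant end of the path at ωB97M-V/def2-TZVP//B3LYP-D3(BJ)/def2-SVP in the gas phase.

B: And the number offered from the drawing?

A: For the height, the blind forecast of 55.0 kcal/mol for the barrier in electronic energy above the minimum at the reactant end of the path at B3LYP-D3(BJ)/def2-SVP in the gas phase was 17.4 kcal/mol too low.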